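`C1CCC(/[CH:5]=[CH:2]\[CH2:3][O:4][C:6]#[N:7])C1>>C1CCC([C@@H:5]([N:7]=[C:6]=[O:4])[CH:2]=[CH2:3])C1`

`CC(=O)O/[CH:5]=[CH:2]\[CH2:3][O:4][C:6]#[N:7]>>CC(=O)O[C@H:5]([CH:2]=[CH2:3])[N:7]=[C:6]=[O:4]`

The two reactions drawn here belong to one class: read from left to right, each is a [3,3]-sigmatropic rearrangement of an allylic cyanate or thiocyanate to an isocyanate or isothiocyanate.

In both the cyclopentyl member and the acetoxy member, the reacting atoms are a chain of six: C5, C2, C3, O4, C6 and N7. In each reactant, a double bond joins C5 to C2, C3 is a methylene carbon attached to C2, and O4 links C3 to the cyano group, in which C6 is triple-bonded to N7. In both reactions N7-C5 forms, joining the two ends of the chain, and O4-C3 breaks. In the same step, C2-C5 drops to a single bond, C3-C2 rises to a double bond, C6-O4 rises to a double bond and N7-C6 drops to a double bond. The one group that differs stands on C5, an atom that gains a bond. The cyclopentyl member carries there a saturated ring of five carbons, attached through one ring carbon; the acetoxy member carries an acetoxy group, attached through its single-bonded oxygen. In each product, C5 bears that group, a hydrogen, N7 of the isocyanate group and C2 of a terminal vinyl group, and it is a stereocentre as drawn.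

For either member a barrier is the height above the reactant at its lowest located minimum; electronic energy and the gas phase apply to every barrier here; the energies at both levels rest on the geometries optimised at B3LYP-D3(BJ)/def2-SVP; no lower barrier is named where the two lie within 1.0 kcal/mol.

For the cyclopentyl member the barrier at M06-2X/def2-TZVP is 21.5 kcal/mol, for the acetoxy member it is 20.2 kcal/mol, a gap of 1.3 kcal/mol with the acetoxy member as the lower.

The cyclopentyl member comes to a barrier of 19.0 kcal/mol at ωB97M-V/def2-TZVP, the acetoxy member to one of 17.6 kcal/mol: the acetoxy member has the lower barrier, by 1.4 kcal/mol.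

The change from M06-2X/def2-TZVP to ωB97M-V/def2-TZVP moves the cyclopentyl member's barrier by -2.5 kcal/mol and the acetoxy member's by -2.6 kcal/mol; taken as the acetoxy member's barrier less the cyclopentyl member's, the gap is -1.3 kcal/mol at M06-2X/def2-TZVP and -1.4 kcal/mol at ωB97M-V/def2-TZVP, a move of 0.1 kcal/mol.

Among 212 counted pairs that 155 reactions of the class form, a barrier's move has a median size of 2.3 kcal/mol, a gap's move one of 0.2 kcal/mol, and eight of ten gaps move by no more than 0.3 kcal/mol; of the 142 pairs whose gap is called at M06-2X/def2-TZVP, the order at ωB97M-V/def2-TZVP is the same in 137, the reverse in none and too close to call in 5; this pair is among those counted.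

If a further pair of this class is in question, carry the gap over from M06-2X/def2-TZVP to ωB97M-V/def2-TZVP unchanged and allow 0.3 kcal/mol, which covers eight cases of ten; a barrier by itself moves by 2.3 kcal/mol in the median, at least twice as far as a gap (0.2 kcal/mol); the 0.3 kcal/mol comes from the spread of the gaps' moves and says nothing of the error of either level.

This pair's gap moves by 0.1 kcal/mol, within the allowance of 0.3 kcal/mol; the pair's order holds: the acetoxy member has the lower barrier at M06-2X/def2-TZVP and at ωB97M-V/def2-TZVP.

How often such an estimate holds was counted on some computed cases of the class; for further cases it may hold less often.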